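`C[C:8]#[CH:1].CC(=O)OC[S:5][OH:6]>>CC(=O)OC[S@@:5](/[CH:1]=[CH:8]/C)=[O:6]`

`C[C:8]#[CH:1].C1CC1[S:5][OH:6]>>C/[CH:8]=[CH:1]/[S@:5](C1CC1)=[O:6]`

The pair shown is made of two reactions of a single class: each time, from left to right as drawn, a syn addition of a sulfenic acid to an alkyne over five centres, giving the vinyl sulfoxide.

A single group separates the two structures: the group on S5, acetoxymethyl in the acetoxymethyl member and cyclopropyl in the cyclopropyl member. On the left-hand side of each reaction stand two separate molecules. One is the same alkyne in both members, with C1 as its terminal carbon, which bears a hydrogen, and C8 as the carbon that bears a methyl group. The other is the sulfenic acid, in which S5 carries the varied group and is bonded to O6, and O6 carries H6. On the right-hand side stands one molecule, the vinyl sulfoxide. For both members, its new bonds are C1-S5 and C8-H6, and O6-H6 is gone. C8-C1 is drawn triple on the left and double on the right, and the sulfur-oxygen bond is drawn single on the left and double on the right. On both sides the varied group is bonded directly to S5, an atom whose bonds change. In the acetoxymethyl member that link is a methylene carbon, with the ester unit beyond it. In the cyclopropyl member it is one carbon of the three-membered ring, with the other two ring carbons beyond it.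

Lower means more negative or less positive, and a lower member is named only where the two differ by more than 1.0 kcal/mol; reactants and products keep the structures optimised at B3LYP-D3(BJ)/def2-SVP, at whichever level their energy is computed; gas phase and electronic energy are common to the four reaction energies; for both members the reaction energy is taken between the separate, relaxed molecules of the two sides, right-hand side less left-hand side. For the reaction energy at B3LYP-D3(BJ)/def2-SVP the calculation returns -18.9 kcal/mol for the acetoxymethyl member and -26.3 kcal/mol for the cyclopropyl member: a difference of 7.4 kcal/mol, and the cyclopropyl member lies lower. Taken at B3LYP-D3(BJ)/def2-TZVP, the reaction energy is -24.7 kcal/mol in the acetoxymethyl member's case and -30.7 kcal/mol in the cyclopropyl member's: a difference of 6.0 kcal/mol, and the cyclopropyl member lies lower. The difference, the cyclopropyl member's reaction energy less the acetoxymethyl member's, is what a formal exchange would cost or give: the cyclopropyl member's reaction forwards together with the acetoxymethyl member's backwards. The acetoxymethyl member's reaction energy shifts by -5.8 kcal/mol between B3LYP-D3(BJ)/def2-SVP and B3LYP-D3(BJ)/def2-TZVP; the cyclopropyl member's shifts by -4.4 kcal/mol; with its sign, the difference is -7.4 kcal/mol before and -6.0 kcal/mol after the change, 1.4 kcal/mol apart. From 200 reactions of this class 279 pairs were formed and counted: by size, reaction energies shift by 5.9 kcal/mol in the median and differences change by 0.5 kcal/mol; eight in ten differences change by no more than 1.2 kcal/mol; a lower member can be named at B3LYP-D3(BJ)/def2-SVP in 191 pairs: at B3LYP-D3(BJ)/def2-TZVP the same member is lower in 155, the other in none, and the call is too close in 36; the pairs counted for the class include this pair. In the case of one more pair from this class, the difference at B3LYP-D3(BJ)/def2-SVP serves as the estimate at B3LYP-D3(BJ)/def2-TZVP, to within 1.2 kcal/mol eight times out of ten; the lower member stays the lower in 155 of 191 pairs that can be ranked; single reaction energies are shifted at least twice as much, 5.9 kcal/mol against 0.5 kcal/mol in the median; the counts compare one setting with the other and give no verdict on either level. In this pair the difference changes by 1.4 kcal/mol, outside the rule's 1.2 kcal/mol; and the cyclopropyl member keeps the lower reaction energy from B3LYP-D3(BJ)/def2-SVP to B3LYP-D3(BJ)/def2-TZVP.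

How often such an estimate holds was counted on some computed cases of the class; for further cases it may hold less often.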